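Question: which bonds change in `COC(=O)C[N@@+:6](C)([CH2:1][C:5]#[CH:9])[O-:3]>>COC(=O)C[N:6](C)[O:3][CH:9]=[C:5]=[CH2:1]`, and what are the molecules on its two sides?

C9-O3 has to be made and C1-N6 has to be broken. The step drawn here, read from left to right, is a [2,3] shift of propargylamine N-oxides to O-allenyl hydroxylamines.

On the left stands `[CH:9]#[C:5][CH2:1][N@@+:6](C)([O-:3])CC(=O)OC`, an amine oxide with a formal positive charge on N6 and a formal negative charge on O3. N6 is drawn as a stereocentre, and it carries C1, a methyl group and a methylene group that leads to a methyl ester. C1 is a methylene carbon joined to C5, and a triple bond joins C5 to C9, the alkyne end, which bears one hydrogen. On the right stands `[CH2:1]=[C:5]=[CH:9][O:3][N:6](C)CC(=O)OC`, an uncharged hydroxylamine derivative in which O3 carries the three-carbon chain through C9. N6 has no formal charge on this side and no stereo mark. C1 is the methylene end of the allene, C5 is its central carbon, bearing no hydrogen, and C9 is the end that bears O3 and one hydrogen. C5-C1 rises to a double bond. C9-C5 is triple on the left and double on the right.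

Both reaction energies are differences between the reactant and the product, each at its lowest located minimum, product side less reactant side; a single level serves throughout, B3LYP-D3(BJ)/def2-SVP in the gas phase, for geometries and harmonic frequencies too; throughout this class one molecule becomes another; each species counts as an ideal gas at 1 atm, 298.15 K; what is called the entropy term is minus the temperature times the change of entropy: plus where entropy is lost, minus where it is gained. In electronic energy the reaction energy is -20.6 kcal/mol, in free energy -23.8 kcal/mol: this step's correction comes to -3.2 kcal/mol. This correction is made of -0.5 kcal/mol in zero-point energy and thermal enthalpy and -2.7 kcal/mol in the entropy term. Over all 17,607 computed steps in which one molecule becomes another, whatever their class, none larger than 26 non-hydrogen atoms, the corrections have their median at +0.1 kcal/mol; -1.6 kcal/mol to +3.1 kcal/mol holds four in five; for a step whose class is not counted, that gives the rule by the count of molecules: the electronic reaction energy as it stands, margin 3.0 kcal/mol. Taken by itself, this class has 36 counted steps with a median correction of -1.8 kcal/mol, and -2.7 kcal/mol to -1.6 kcal/mol holds four in five; this step lies under that range. The class's own rule puts the reaction energy in free energy of a further step of the class at its electronic reaction energy less 1.8 kcal/mol, margin 0.9 kcal/mol, and at least four in five of the counted corrections lie that near the median; the margins told here describe the correction's spread, not the reaction energy's accuracy. Worked on this step, the rule by the count of molecules keeps -20.6 kcal/mol; the calculation has -23.8 kcal/mol; the two lie 3.2 kcal/mol apart, outside the count's margin of 3.0 kcal/mol. With the class known, -20.6 kcal/mol less 1.8 kcal/mol comes to -22.4 kcal/mol, which leaves 1.4 kcal/mol to the computed -23.8 kcal/mol, outside the class's margin of 0.9 kcal/mol; here the class's rule comes nearer. This step's electronic reaction energy is better taken from ωB97M-V/def2-TZVP, which on the same geometries gives -14.6 kcal/mol.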